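Groups as drawn in `CC(=O)O[C:4]1=[CH:1][C:3](=O)[C@H:8]1C#N>>CC(=O)O/[C:4]([CH:1]=[C:3]=O)=[CH:8]/C#N`: on the left, C4 carries an acetoxy group through its ester oxygen, C8 carries a cyano group and one hydrogen, C3 is a carbonyl carbon, and C1 carries one hydrogen.

As drawn, from left to right, this step is an electrocyclic ring opening of a cyclobutenone to a vinylketene.

The left-hand molecule is a four-membered carbon ring made of C4, C1, C3 and C8, with C4 and C1 joined by the ring's double bond. C8 is a drawn stereocentre, and it lies between C3 and C4. The right-hand molecule is an open chain ending in a ketene unit, where C3 is double-bonded to both its oxygen and C1. C3-C8 breaks, and that is the one bond gone on the product side. No pair of atoms is newly joined there. C3-C1 rises to a double bond. C1-C4 drops to a single bond. C4-C8 rises to a double bond, and C8 is a stereocentre no longer. Across C4-C8, the cyano group is drawn trans to the acetoxy oxygen.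

The energies are electronic, in the gas phase; a reaction energy is the difference between the minima at the two ends of the path; the geometries come from B3LYP-D3(BJ)/def2-SVP and stay the same at both levels. For this step the calculation gives a reaction energy of -5.9 kcal/mol at B3LYP-D3(BJ)/def2-SVP and of -7.1 kcal/mol at B3LYP-D3(BJ)/def2-TZVP: the reaction energy shifts by -1.2 kcal/mol. Within the class, over 127 counted steps, the shift has a median of -1.7 kcal/mol, eight of ten from -2.2 kcal/mol to -1.0 kcal/mol; this step, one of those counted, lies inside that span. For a further step in this class, the reaction energy at B3LYP-D3(BJ)/def2-TZVP is estimated as the one at B3LYP-D3(BJ)/def2-SVP less 1.7 kcal/mol, allowing 0.7 kcal/mol, as far as that span reaches from the median; that margin is on the change of level alone. On this step: -5.9 kcal/mol less 1.7 kcal/mol gives -7.6 kcal/mol; at B3LYP-D3(BJ)/def2-TZVP the calculation gives -7.1 kcal/mol, a gap of 0.5 kcal/mol, inside the margin.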